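A: The forecaster had the drawn structures, the bonds that change, the level and the medium in front of it. It had no energy, no length and no charge from the calculation. The step it looked at is `CO[C:9]1=[CH:4][C@@H:5]2[C:10](=O)[O:1][C@H:11]1[C:2](C(F)(F)F)=[CH:7]2>>O=[C:10]=[O:1].CO[c:9]1[cH:11][c:2](C(F)(F)F)[cH:7][cH:5][cH:4]1`. The step drawn here, read from left to right, is a retro-Diels-Alder loss of carbon dioxide from the bicyclic adduct of a 2-pyrone and an alkyne.

B: What can anyone read off the drawing of the reactant?

A: A six-membered carbon ring carries two drawn double bonds, and a bridge of one carbon and one oxygen spans it. C4-C9 and C7-C2 are the drawn double bonds. C5 and C11 are the bridgeheads: C5 is joined to the carbonyl carbon C10, and C11 to the oxygen O1. The methoxy group stands on C9, the trifluoromethyl group on C2.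

B: And which bonds have to go?

A: C5-C10 and C11-O1 break. C10 and O1 leave with the carbonyl oxygen as carbon dioxide. The carbon ring remains as a benzene ring that keeps its methoxy and trifluoromethyl groups.

B: What did the forecaster make of that, before any number?

A: The forecaster reasoned that the new ring and the very stable small molecule would pull the step strongly forward. It expected the transition state to be reached early for that reason.

B: Would the two bonds stretch alike?

A: The forecaster judged the carbon-oxygen bond C11-O1 to be the weaker and more polar of the two. It reasoned, mistakenly, that the methoxy group on C9 would push electron density toward C11; in the reactant that group donates through the double bond to C4 instead. C5-C10 should stretch less, because the trifluoromethyl group would disfavour positive character at C7 and C5. C11-O1 should therefore be the more elongated bond at the transition state.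

B: And the height of the barrier?

A: The forecaster argued that both bonds would have to break in part before the ring gained its stabilization. From its mistaken premise of donation toward C11, it expected the methoxy group to help the carbon-oxygen cleavage along. The forecaster concluded with a figure for the barrier and one for each of the two lengths.

B: Now the calculation, beginning with the energy.

A: Energies are given in electronic energy at ωB97M-V/def2-TZVP//B3LYP-D3(BJ)/def2-SVP in the gas phase, unless something else is named, and a barrier is counted from the reactant at its lowest located minimum. Over the whole step, the calculation arrives at a reaction energy in electronic energy between the separate, relaxed molecules of the two sides at ωB97M-V/def2-TZVP//B3LYP-D3(BJ)/def2-SVP in the gas phase that comes to -43.3 kcal/mol. For the climb itself it gives a barrier of 25.5 kcal/mol in electronic energy above the reactant at its lowest located minimum at ωB97M-V/def2-TZVP//B3LYP-D3(BJ)/def2-SVP in the gas phase. The blind forecast of 27.0 kcal/mol for the barrier in electronic energy above the reactant at its lowest located minimum at ωB97M-V/def2-TZVP//B3LYP-D3(BJ)/def2-SVP in the gas phase came out 1.5 kcal/mol too high, which counts as a hit.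

B: What does the structure at the top of that climb look like?

A: It is a saddle point with a single imaginary frequency of 624i cm-1. C5-C10 makes up 45% of the stretching of the two breaking bonds in the imaginary mode, and C11-O1 makes up 55% of the stretching of the two breaking bonds in the imaginary mode.

B: Take the carbon-carbon bond.

A: The path begins with C5-C10 at 1.55 Å at the reactant end of the path and reaches C5-C10 at 1.76 Å at the transition state. The forecast of 1.90 Å for C5-C10 came out 0.14 Å too long, which counts as a hit.

B: Then the carbon-oxygen bond.

A: Here the path begins with C11-O1 at 1.45 Å at the reactant end of the path and reaches C11-O1 at 1.90 Å at the transition state. The forecast of 2.05 Å for C11-O1 came out 0.15 Å too long, which counts as a hit.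

B: Lengths aside, how far have the bonds come in their bonding?

A: By bond order is meant the Wiberg bond order in the IAO basis, by charge the IAO charge, at B3LYP-D3(BJ)/def2-SVP. The breaking pair shows C5-C10 with a bond order of 0.64 at the transition state and C11-O1 with a bond order of 0.47.

B: What about the ring and the bridge?

A: Around C5 there stand C5-C7 with a bond order of 1.11 and C5-C4 with a bond order of 1.10. Around C11 there stand C2-C11 with a bond order of 1.14 and C11-C9 with a bond order of 1.12. The drawn double bonds of the ring show C7-C2 with a bond order of 1.65 and C4-C9 with a bond order of 1.60. The bridge has O1-C10 with a bond order of 1.39.

B: Set against the whole change from reactant to product?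

A: C5-C10 has made 29% of its change in bond order, and C11-O1 has made 48% of its change in bond order. On average the two breaking bonds stand at 39% of their change in bond order. As to its place on the path, the blind forecast that the transition state would be early holds: the saddle point is early.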